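`Clc1ccc([N+:2]([CH-:5][CH:8]=[CH2:4])=[CH2:3])cc1`

A para-chlorophenyl group is bonded to N2, the nitrogen atom of the reaction `Clc1ccc([N+:2]([CH-:5][CH:8]=[CH2:4])=[CH2:3])cc1>>Clc1ccc([N:2]2[CH:5]=[CH:8][CH2:4][CH2:3]2)cc1`. As drawn, from left to right, this step is a 1,5-electrocyclisation of a C-vinyl azomethine ylide. Chlorine stands para to N2 on the aryl ring, and this ring takes no part in the bond changes. In the reactant, N2 carries a formal positive charge and three substituents: the aryl group, a double bond to the methylene carbon C3, and a single bond to C5. C5 carries the formal negative charge and one hydrogen, and its remaining bond goes to C8. C8 also carries one hydrogen and is double-bonded to C4, a terminal methylene carbon. The two formal charges cancel, and the molecule is neutral overall. The atoms C3, N2, C5, C8 and C4 form an open chain with a methylene group at each end. Hydrogen is the one substituent on its four carbons, and the aryl group on the nitrogen is the one group that the chain carries. C3 and C4, the two ends of the chain, become joined: the C3-C4 bond forms and closes the chain. Along the former chain, the C5-C8 bond rises to a double bond, the N2-C3 bond drops to a single bond, and the C8-C4 bond drops to a single bond. The product holds a five-membered ring with no formal charges: C3 and C4 are now linked methylene groups, C5 and C8 each keep their one hydrogen across the new double bond, and N2 keeps its aryl group. Counted from the reactant at its lowest located minimum: electronic energies, gas phase, geometries from B3LYP-D3(BJ)/def2-SVP throughout. From B3LYP-D3(BJ)/def2-SVP to ωB97M-V/def2-TZVP this step's barrier goes from 8.9 kcal/mol to 7.3 kcal/mol: by -1.6 kcal/mol. In its class, 49 steps computed alike, the same change comes to -1.6 kcal/mol in the median and to between -1.9 kcal/mol and -0.7 kcal/mol in eight of ten: this step lies inside that span. For a next step of this class computed alike: add the class's median to the barrier at B3LYP-D3(BJ)/def2-SVP and allow for 0.9 kcal/mol: in eight of ten or more of these steps the sum lay that near the barrier at ωB97M-V/def2-TZVP. For this step too the sum came within the allowance: 7.3 kcal/mol, 0.0 kcal/mol from its barrier at ωB97M-V/def2-TZVP; taken as it is, the barrier at B3LYP-D3(BJ)/def2-SVP misses that at ωB97M-V/def2-TZVP by 1.6 kcal/mol; this step is one of the 49 steps counted.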